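`[H]/N=[CH:8]\[C:2](C)=[N:6]\C`

This step has a methyl group on C2, a second methyl group on N6 and a lone hydrogen, H8, on C8: `[H]/N=[CH:8]\[C:2](C)=[N:6]\C>>C[NH:6][C:2](C)=[C:8]=N`. Its class: steps of two public data sets, computed anew, in which bonds between the same elements form, break and change their order in the same pattern. The starting molecule is an open chain with two carbon-nitrogen double bonds, one at each end of the C2-C8 single bond. One end is an imine of the ketone type: C2 bears its methyl group, has no hydrogen and is double-bonded to N6, and N6 bears the second methyl group. The other end is an imine of the aldehyde type: C8 bears H8 and is double-bonded to a terminal nitrogen, which has no label and bears one hydrogen of its own. The molecule carries no formal charge, and it contains only carbon, nitrogen and hydrogen. H8 is the atom that changes its partner. The C8-H8 bond breaks and the N6-H8 bond forms, so one bond forms and one breaks, and H8 passes from the carbon of one imine to the nitrogen of the other. In the same step, C2-C8 rises to a double bond and C2-N6 drops to a single bond. At the saddle point, N6, C2, C8 and H8 form a ring of four atoms. The two methyl groups stay on the atoms that bear them as drawn, and the terminal nitrogen keeps its hydrogen. The product is a ketenimine with an amino group: N6 now bears the former H8, and C8 now bears no hydrogen and has a double bond on each side. Counted from the minimum at the reactant end of the path: electronic energies, gas phase, geometries from B3LYP-D3(BJ)/def2-SVP throughout. From M06-2X/def2-TZVP to ωB97M-V/def2-TZVP this step's barrier goes from 65.7 kcal/mol to 64.5 kcal/mol: by -1.2 kcal/mol. Of its class 90 steps are computed alike: for them that move has a median of -0.9 kcal/mol, and eight of ten lie between -1.3 kcal/mol and -0.3 kcal/mol: this step lies inside that span. Add the class's median to a barrier at M06-2X/def2-TZVP: in eight of ten or more of these steps the sum lay within 0.6 kcal/mol of the barrier at ωB97M-V/def2-TZVP; on a next step of the class allow for as much. This step's own sum, 64.8 kcal/mol, misses its barrier at ωB97M-V/def2-TZVP by 0.3 kcal/mol: within the allowance; without the median added the miss is 1.2 kcal/mol; this step is one of the 90 steps counted.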